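`C[CH2:3][OH:6].FC(F)(F)[C:5](C1OCCO1)=[O:1]>>C[CH:3]=[O:6].FC(F)(F)[C@H:5](C1OCCO1)[OH:1]`

`C[CH2:3][OH:6].CC(C)(C)[C:5](C(F)(F)F)=[O:1]>>C[CH:3]=[O:6].CC(C)(C)[C@@H:5](C(F)(F)F)[OH:1]`

The two reactions shown share their class: either one, taken from left to right as drawn, is an uncatalysed transfer of two hydrogens from an alcohol to a carbonyl group.

Same in both: the 1,3-dioxolan-2-yl member and the tert-butyl member each have the same two-carbon alcohol on the left-hand side and the same two-carbon aldehyde on the right-hand side. The partner of the alcohol on the left-hand side is, in each, a ketone, its carbonyl group made up of C5 and O1, with a trifluoromethyl group on C5. On the right-hand side that ketone has become a secondary alcohol.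

The right-hand side has two bonds that the left-hand side has not: H3-C5 and H6-O1. Two bonds are gone: H3-C3 and O6-H6. C3-O6 rises to a double bond, and C5-O1 drops to a single bond.

One group is changed, the remaining substituent on C5. In the 1,3-dioxolan-2-yl member it is a five-membered ring, attached through the ring carbon between its two oxygens. In the tert-butyl member it is attached through a quaternary carbon carrying three methyl groups. On each side of each reaction, the group sits directly on C5, one of the atoms whose bonds change.

The same structures, those optimised in the gas phase, are used in both media; a reaction energy is, for both members, the difference between the separate, relaxed molecules of the two sides, left-hand side subtracted from right-hand side; the level B3LYP-D3(BJ)/def2-SVP and electronic energy are common to the four reaction energies; lower means further towards the negative; at 1.0 kcal/mol or less apart, two reaction energies are too close to call.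

For the reaction energy in the gas phase the calculation returns -12.5 kcal/mol for the 1,3-dioxolan-2-yl member and -5.5 kcal/mol for the tert-butyl member, so that the 1,3-dioxolan-2-yl member lies 7.0 kcal/mol lower.

Taken in a conductor-like polarizable continuum model of acetonitrile, the reaction energy is -14.1 kcal/mol in the 1,3-dioxolan-2-yl member's case and -6.0 kcal/mol in the tert-butyl member's: a difference of 8.1 kcal/mol, and the 1,3-dioxolan-2-yl member lies lower.

On paper, the tert-butyl member's reaction forwards and the 1,3-dioxolan-2-yl member's backwards add up to an exchange, whose energy is the tert-butyl member's reaction energy less the 1,3-dioxolan-2-yl member's.

The 1,3-dioxolan-2-yl member's reaction energy shifts by -1.6 kcal/mol between the gas phase and the conductor-like model of acetonitrile; the tert-butyl member's shifts by -0.5 kcal/mol; that takes the difference from +7.0 kcal/mol to +8.1 kcal/mol: a change of 1.1 kcal/mol.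

From 215 reactions of this class 242 pairs were formed and counted: the median shift of a reaction energy is 0.8 kcal/mol in size, the median change of a difference 0.5 kcal/mol; eight in ten differences change by 1.1 kcal/mol or less; of 153 pairs with a lower member in the gas phase, that member is still the lower in the conductor-like model of acetonitrile in 143, the other one in none, and the call is too close in 10; that count includes this pair.

Given a further pair from this class, the difference in the gas phase is kept as the estimate in the conductor-like model of acetonitrile, with 1.1 kcal/mol either way covering eight cases out of ten; in 143 of the 153 ranked pairs the lower member stays the same; the 0.5 kcal/mol of a difference compares with 0.8 kcal/mol for a reaction energy on its own: larger, though not double; the 1.1 kcal/mol reflects how the differences scatter, not how accurate the continuum model is.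

For this pair the rule is off by 1.1 kcal/mol, a miss within the 1.1 kcal/mol that covers eight pairs in ten; in the gas phase as in the conductor-like model of acetonitrile, the lower reaction energy belongs to the 1,3-dioxolan-2-yl member.

How often such an estimate holds was counted on some computed cases of the class; for further cases it may hold less often.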